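What the forecaster could see: the structures, the bonds that change, the level, the medium and what was being asked. What it could not see: any number from the calculation.

The step as drawn: `O=C(c1ccc([C:9]#[N+:4][S-:5])cc1)C(F)(F)F.Br[C:6]#[CH:3]>>O=C(c1ccc(-[c:9]2[n:4][s:5][c:6](Br)[cH:3]2)cc1)C(F)(F)F`.

The step drawn here, read from left to right, is a 1,3-dipolar cycloaddition of a nitrile sulfide to an alkyne.

Partner A is `O=C(c1ccc([C:9]#[N+:4][S-:5])cc1)C(F)(F)F`, which bears N4, S5 and C9, and partner B is `[CH:3]#[C:6]Br`, which bears C3 and C6.

Reading the drawing: in partner A a benzene ring carries a trifluoroacetyl group and, para to it, C9. C9 is triple-bonded to N4, and N4 is bonded to S5, with a formal positive charge on N4 and a formal negative charge on S5. In partner B, C3 carries the hydrogen and C6 carries the bromine. C9-C3 forms at one end and S5-C6 forms at the other, both in the same step. The drawn product holds a five-membered ring.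

Now the reasoning from the drawing alone. The forecaster reasoned that nothing breaks in this step and that two sigma bonds form while the triple bonds are consumed. It expected a strongly exergonic step for that reason. The forecaster concluded that the transition state should lie well before the product geometry, so it should be early. Both forming bonds were expected to stay far from their final lengths. The forecaster expected C9-C3 to be the shorter contact at the saddle point. S5-C6 should stay the longer one because sulfur forms bonds at a greater radius. The forecaster judged nitrile sulfides to be reactive dipoles and partner B to be a slim partner. It inferred that the electronic barrier should be modest. The free energy should then add the cost of bringing two molecules together, and that cost should lift the barrier.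

Now the calculation. Convention for everything below: barriers are counted from the separated molecules; unless something else is named they are given in free energy (low modes after Grimme, 1 atm), in the gas phase, at ωB97M-V/def2-TZVP//B3LYP-D3(BJ)/def2-SVP.

Start with the two ends of the step, which the calculation separates by a reaction energy of -75.9 kcal/mol in free energy (low modes after Grimme, 1 atm) between the separate, relaxed molecules of the two sides at ωB97M-V/def2-TZVP//B3LYP-D3(BJ)/def2-SVP in the gas phase.

For the climb, the computed saddle point carries an 8.1 kcal/mol barrier in electronic energy above the separated molecules at B3LYP-D3(BJ)/def2-SVP in the gas phase.

That same saddle point also carries a 23.7 kcal/mol barrier in free energy (low modes after Grimme, 1 atm) above the separated molecules at ωB97M-V/def2-TZVP//B3LYP-D3(BJ)/def2-SVP in the gas phase. The blind forecast of 22.0 kcal/mol for the barrier in free energy (low modes after Grimme, 1 atm) above the separated molecules at ωB97M-V/def2-TZVP//B3LYP-D3(BJ)/def2-SVP in the gas phase lies 1.7 kcal/mol under the calculated value and counts as a hit.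

What goes into the climb? Getting both molecules into their saddle-point shapes has a price: the electronic distortion energy of partner A at B3LYP-D3(BJ)/def2-SVP in the gas phase, 11.5 kcal/mol, is larger than that of partner B, 8.5 kcal/mol. Against that price the calculation sets an electronic interaction energy of -12.0 kcal/mol between the two distorted partners at the transition state at B3LYP-D3(BJ)/def2-SVP in the gas phase.

Next, the frontier orbitals. One pairing puts the HOMO of partner B at -7.4 eV at B3LYP-D3(BJ)/def2-SVP opposite the LUMO of partner A at -3.3 eV at B3LYP-D3(BJ)/def2-SVP. The gap from the HOMO of partner B to the LUMO of partner A at B3LYP-D3(BJ)/def2-SVP, 4.2 eV, is smaller than the gap from the HOMO of partner A to the LUMO of partner B at B3LYP-D3(BJ)/def2-SVP, 6.3 eV.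

Now the geometry of the saddle point, one contact at a time. The optimised structure has C9-C3 measuring 2.32 Å at the transition state. The forecast of 2.25 Å for C9-C3 is 0.07 Å shorter than the calculated value and counts as a hit.

The sulfur contact comes with S5-C6 measuring 2.79 Å, and the forecast of 2.55 Å for S5-C6 is 0.24 Å shorter than the calculated value.

For scale, the closed ring has C9-C3 measuring 1.44 Å at the product end of the path and S5-C6 measuring 1.73 Å.

Along the whole route, the path runs in one stage.

On to bonding and charge: the bond orders are of Wiberg's kind, in the IAO basis and the charges are IAO charges, at B3LYP-D3(BJ)/def2-SVP.

The two new contacts carry a C9-C3 bond order of 0.22 at the transition state and an S5-C6 bond order of 0.20. The two drawn triple bonds stand at a C9-N4 bond order of 2.14 and a C3-C6 bond order of 2.61.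

Between the molecules, partner A has given up 0.06 e of charge at the transition state, and partner B has taken up 0.06 e of charge at the transition state. The sulfur atom goes from -0.05 e on S5 at the reactant end of the path to 0.08 e on S5 at the transition state.

How far have the new bonds come? C9-C3 has covered 18% of the way to its product bond order, and S5-C6 has covered 17% of the way to its product bond order. On average the two forming bonds stand at 17% of their change in bond order, and C9-C3 and S5-C6 are about equally far along at the transition state.

The blind forecast that the transition state would be early holds: the transition state is early.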